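In `[N:8]#[C:4][C@H:1](N)C1CC1` the carbon C1 carries four things: a hydrogen, an amino group, a cyclopropyl ring and the cyano group, whose carbon C4 is bonded to C1 and triply bonded to the terminal nitrogen N8. In the product `[C-:4]#[N+:8][C@H:1](N)C1CC1` the same two-atom unit is attached the other way round. N8 is now bonded to C1 and bears a formal positive charge, while C4 is terminal and bears a formal negative charge. The amino group and the cyclopropyl ring keep their places on C1. Two bonds change: C1-C4 breaks, and C1-N8 forms. The three reacting atoms C1, C4 and N8 make up a ring of three atoms at the transition state.

From the structures one would expect a single bridged transition state, with C1 spanning both ends of the cyano unit. The forecaster pictured that unit as a cyanide-like fragment held over a cation-like C1. The forecaster reasoned that the amino group and the cyclopropyl ring would both stabilize positive charge on C1, so that the barrier should be reduced. The forecaster thought that the shift would stay costly all the same, since the product was expected to be the less stable isomer. Because the product was expected to lie above the reactant, the transition state should come late on the path. The forecaster assumed that the old bond would lengthen while the new one shortens, so that the two changes should run together, with no intermediate and no separate phases.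

Two conventions are needed to follow the path: energies are given in electronic energy at B3LYP-D3(BJ)/def2-SVP in the gas phase, unless something else is named, and a barrier is counted from the minimum at the reactant end of the path, and by bond order is meant the Wiberg bond order in the IAO basis.

The place to look on the reactant side is the old link between C1 and the cyano carbon, with the distance from C1 to N8 beside it. The calculation finds that at 25% of the stretch of the path in which the bonds change the electronic energy at B3LYP-D3(BJ)/def2-SVP in the gas phase is 42.3 kcal/mol above the minimum at the reactant end of the path, with C1-N8 at 2.47 Å (bond order 0.10), C1-C4 at 1.99 Å (0.51).

What remains to be seen is where the cyano nitrogen stands once the top has been passed. On the product side of the path, at 74% of that stretch the energy is 41.9 kcal/mol, with C1-N8 at 1.97 Å (bond order 0.43), C1-C4 at 2.54 Å (0.10).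

How do the two bond changes relate to each other? On the sequence: the blind forecast that the two bonds would change together along the path does not hold: along the path C1-N8 lags behind C1-C4.

Where does the top of the path lie between these two points? On its position: the forecast that the transition state would be late does not hold: judged by how far the bond changes have come, the transition state is central.

Does anything interrupt the passage from one isomer to the other? On the shape of the path: the forecast that the path would run in one stage holds: the path runs in one stage.

How high is the top? The calculation gives a 46.2 kcal/mol barrier in electronic energy above the minimum at the reactant end of the path at B3LYP-D3(BJ)/def2-SVP in the gas phase. On the same geometries the second method gives a 45.2 kcal/mol barrier in electronic energy above the minimum at the reactant end of the path at ωB97M-V/def2-TZVP//B3LYP-D3(BJ)/def2-SVP in the gas phase. On the height: the blind forecast of 40.0 kcal/mol for the barrier in electronic energy above the minimum at the reactant end of the path at B3LYP-D3(BJ)/def2-SVP in the gas phase came out 6.2 kcal/mol too low.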